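`C[C:7](C)=[S+:3][O-:9].C[C:2]#[C:8]C=O`

Which bonds have to be made, and which broken, among C7, S3, O9, C2 and C8? Here is the step as drawn: `C[C:7](C)=[S+:3][O-:9].C[C:2]#[C:8]C=O>>C[C:7]1(C)[S:3][O:9][C:8](C=O)=[C:2]1C`. As drawn, from left to right, this step is a 1,3-dipolar cycloaddition of a sulfine (a thiocarbonyl oxide) to an alkyne.

Two bonds form, C7-C2 and O9-C8, and you will find no bond drawn as broken. What do you have on the left? The sulfine `C[C:7](C)=[S+:3][O-:9]`: C7 carries two methyl groups and a double bond to S3, S3 bears the positive formal charge, and O9, singly bonded to S3, bears the negative one. Its partner is the alkyne `C[C:2]#[C:8]C=O`, in which C2 carries a methyl group and C8 an aldehyde group. And on the right? The product `C[C:2]1=[C:8](C=O)[O:9][S:3][C:7]1(C)C` is a ring of five atoms with no formal charges, running from C7 to S3, O9, C8, C2 and back to C7. C7-S3 drops to a single bond. C2-C8, a triple bond on the left, is a double bond on the right. What surrounds the new bonds? C7 has four single bonds: two to its methyl groups, one to S3 and one to C2. C8 bears O9 and the aldehyde group.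

Each reaction energy is taken between the separate, relaxed molecules of the two sides; the comparison is of electronic energies in the gas phase; both levels are run on one set of geometries, from B3LYP-D3(BJ)/def2-SVP. This step's reaction energy is -50.4 kcal/mol at B3LYP/def2-SVP and -59.1 kcal/mol at B3LYP-D3(BJ)/def2-SVP: the reaction energy shifts by -8.7 kcal/mol. Among the 679 steps counted for this class, the same change of level shifts the reaction energy by -8.7 kcal/mol in the median, by -10.6 kcal/mol to -6.5 kcal/mol in eight of ten; this step is among those counted and lies inside that span. On a further step of the class, take 8.7 kcal/mol off the value at B3LYP/def2-SVP, and the result estimates its reaction energy at B3LYP-D3(BJ)/def2-SVP, with a margin of 2.2 kcal/mol, that span's farthest reach from its median; the margin tells how well the one level can stand in for the other in this class, not how accurate either is. On this step -50.4 kcal/mol less 8.7 kcal/mol gives -59.1 kcal/mol, which is the value computed at B3LYP-D3(BJ)/def2-SVP to the tenth. The def2-SVP basis is too small for the bonds of oxidised sulfur. With the geometries unchanged, a better level, ωB97M-V/def2-TZVP, gives this step a reaction energy of -47.8 kcal/mol.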